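`CC(C)[CH:4]=[O:7].C[C:5](O)([OH:2])[CH3:6]`

The bonds that have to be made and broken, C6-C4, H2-O7, C5-C6 and O2-H2, are read off the labelled reaction `CC(C)[CH:4]=[O:7].C[C:5](O)([OH:2])[CH3:6]>>C[C:5](O)=[O:2].CC(C)[CH:4]([OH:7])[CH3:6]`. In this step, as in every member of its class, a carbon-carbon bond forms, a hydrogen-oxygen bond forms, a carbon-carbon bond breaks, a hydrogen-oxygen bond breaks, a carbon-oxygen single bond becomes a double bond and a carbon-oxygen double bond becomes a single bond; the members are steps that start from two molecules, all from a public data set and recomputed here. In the steps of one class the same bonds change and the same ones share an atom; the members have at most 10 non-hydrogen atoms. One reactant, `CC(C)[CH:4]=[O:7]`, is isobutyraldehyde, an aldehyde whose carbonyl carbon C4 bears one hydrogen and an isopropyl group and is double-bonded to O7. The other reactant, `C[C:5]([CH3:6])(O)[OH:2]`, is the hydrate of acetone, a geminal diol whose carbon C5 carries two hydroxyl groups and two methyl groups. One of those methyl groups has C6 as its carbon, and one of those hydroxyl groups consists of O2 and H2, which places both reacting groups on C5. The methyl group on C6 is carried across to the aldehyde carbon: C5-C6 breaks and C6-C4 forms. The hydroxyl hydrogen H2 is carried across to the carbonyl oxygen in the same step: O2-H2 breaks and H2-O7 forms. C5-O2 rises to a double bond, and C4-O7 drops to a single bond. At the saddle point the reacting atoms C4, O7, H2, O2, C5 and C6 form a ring of six atoms. The products are acetic acid, `C[C:5](=[O:2])O`, with O2 as its new carbonyl oxygen on C5, and the secondary alcohol `CC(C)[CH:4]([CH3:6])[OH:7]`, in which C4 now bears the new methyl group and a hydroxyl group made of O7 and the former H2. On geometries from B3LYP-D3(BJ)/def2-SVP throughout: electronic energies in the gas phase, with barriers from the separated molecules. From M06-2X/def2-TZVP to ωB97M-V/def2-TZVP this step's barrier goes from 66.8 kcal/mol to 68.2 kcal/mol: by +1.4 kcal/mol. The 119 steps of its class computed alike show +1.4 kcal/mol in the median for that change, eight of ten between -0.2 kcal/mol and +2.2 kcal/mol: this step lies inside that span. The class moves by +1.4 kcal/mol in the median, by less than its allowance; on a single step the median may help or not; for a next step of this class computed alike, add the class's median to its barrier at M06-2X/def2-TZVP and allow 1.6 kcal/mol either way for the barrier at ωB97M-V/def2-TZVP: it held in eight of ten or more of these steps. With nothing added this step's barriers at M06-2X/def2-TZVP and at ωB97M-V/def2-TZVP lie 1.4 kcal/mol apart; adding the median gives 68.2 kcal/mol and leaves 0.0 kcal/mol: within the allowance. This step belongs to the 119 steps counted.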